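We begin with what stays the same on both sides of the step: the dichlorinated aryl ether, the indanone with its phenyl and methyl groups, and the ligand on gold. Here is the step on the board: `[Au+:1]<-1(<-[CH:4]#[C:2]1CN[C:5](COc1c(c(c2c(C[C@](c3ccccc3)(C)C2=O)c1)Cl)Cl)=[O:3])<-[C]1N(C)C(=C(N1C)C)C>>[Au:1](<-[C]1N(C(=C(N1C)C)C)C)/[CH:4]=[C:2]1/[O:3][C:5](COc2c(c(Cl)c3c(c2)C[C@@](c2ccccc2)(C3=O)C)Cl)=[NH+]C1`

At the start Au1 bears a tetramethyl imidazolylidene carbene. Au1 also holds the alkyne C4-C2 side-on, and a methylene ties C2 to the amide nitrogen. What happens here is the attack of an amide oxygen on an alkyne bound to gold. As drawn, C2-O3 forms while Au1-C2 breaks. The origin of both geometries and energies is a neural network potential named OrbMol v2. The complex carries one positive charge overall, and the counterion was left out. This is one step of the cycle, from a complex taken as already formed. Now we hear the forecaster out.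

The forecaster was given the structures, the type of step, the method and a remark on the start, and no number. The forecaster took the carbene for a strong donor, which left the cationic gold a moderate activator of the alkyne, yet one that still polarised it well. Positive charge was placed on the internal carbon C2, and gold was pictured slipping toward C4, where the final vinyl bond forms. The amide oxygen O3 counted as a strong neutral nucleophile, and the short tether offered an exo closure with little strain, at some cost in alignment from a bent approach, so the barrier was judged low. The charge stayed within the cation throughout, with no separation to pay for, and the remote dichloroaryl ether and indanone parts were treated as spectators, apart from some folding at the start that might add a little to the barrier. The product was read as a vinyl gold with an amidinium-like unit across oxygen, carbon and nitrogen and a strong carbon-gold sigma bond in place of a pi complex, clearly downhill, though the ring's loss of amide resonance limited the gain. From a low barrier and a downhill step the forecaster expected an early to middling saddle, with the new bond from C2 to O3 still long and Au1 already well away from C2.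

Now the calculation goes up beside that, and we read the forming bond first. C2-O3 moves from 1.97 Å in the transition state to 1.49 Å after the step. For C2-O3 in the transition structure the guess stood at 2.10 Å, 0.13 Å too long. Au1-C2 is 2.28 Å before the step, 2.82 Å in the transition state and 2.99 Å after the step. The guess for Au1-C2 at the saddle, 2.65 Å, turned out 0.17 Å too short. Now we look at C4. At the saddle point Au1-C4 stands at 2.09 Å; it is 2.20 Å before the step and 2.04 Å after the step. The angle Au1-C4-C2 is 78° before the step, 112° at the saddle point and 125° after the step. C4-C2 is 1.26 Å at the saddle, against 1.22 Å before the step and 1.31 Å after the step. On the amide side we follow O3. O3-C5 runs from 1.21 Å before the step to 1.24 Å at the saddle point and to 1.28 Å after the step.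

OrbMol v2 aims to copy ωB97M-V/def2-TZVPD, and a small network trained at this level on like steps corrected its electronic energies. We turn to the energies with that in hand. Gas-phase electronic energy is meant, counted from the starting form, except where stated. The step takes a climb of 12.9 kcal/mol in electronic energy to the saddle point. The barrier comes from a single initial conformer. The guess for the barrier in electronic energy, 9.0 kcal/mol, lay 3.9 kcal/mol too low. The thermal terms come from the potential without the correction. We write down 13.9 kcal/mol as the free energy of activation at 298 K and one atmosphere (Grimme's treatment of low modes). The second minimum sits 4.8 kcal/mol above the first in electronic energy. From the end we read a barrier that comes to 8.1 kcal/mol in electronic energy for the way back. The free energy of the step at 298 K comes to 6.6 kcal/mol. On end minus start in electronic energy the forecaster gave -14.0 kcal/mol, which is 18.8 kcal/mol too low.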